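Which bonds have to be broken and made in `CC(C)[C:8]1=[CH:7][C@H:3](C)[C:1](=[O:9])[CH2:2]1>>CC(C)[C:8](/[CH:7]=[CH:3]\C)=[CH2:2].[C-:1]#[O+:9]`, and what sits at the reacting atoms? As drawn, from left to right, this step is a cheletropic loss of carbon monoxide from a cyclic ketone to a diene. C3-C1 and C2-C1 break, and these two bonds are all that ties C1 to the rest of the ring. No pair of atoms that is unbonded in the ketone is bonded on the product side. What is new there are multiple bonds between atoms already joined: C3-C7 rises to a double bond, C8-C2 rises to a double bond, and C7-C8 drops to a single bond. C1-O9, drawn double in the ketone, is drawn triple in carbon monoxide, with a formal negative charge on C1 and a formal positive charge on O9. The left side is one molecule, a cyclic ketone with a five-membered ring that holds one double bond. The right side is two molecules, an open-chain diene and carbon monoxide. C3 bears a methyl group and one hydrogen, and it is the stereocentre of the ketone. C2 is a ring methylene group in the ketone and a methylene end in the diene. C7 bears one hydrogen, and C8 bears the isopropyl group. Across C3-C7 the diene is drawn cis, with the methyl group and C8 on the same side.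

Reaction energies are differences between the separate, relaxed molecules of the two sides; the energies are electronic, in the gas phase; the two levels differ in how the energy is computed, not in the structures: the geometries are those of B3LYP-D3(BJ)/def2-SVP. For this step the calculation gives a reaction energy of 32.4 kcal/mol at B3LYP-D3(BJ)/def2-SVP and of 25.8 kcal/mol at B3LYP-D3(BJ)/def2-TZVP: a shift of -6.6 kcal/mol. Within the class, over 454 counted steps, shifts run from -6.9 kcal/mol to -5.6 kcal/mol in eight cases of ten, with a median of -6.3 kcal/mol; this step is among those counted and lies inside that span. For a further step of this class, the class's rule gives that step's reaction energy at B3LYP-D3(BJ)/def2-TZVP as the one at B3LYP-D3(BJ)/def2-SVP less 6.3 kcal/mol, with a margin of 0.7 kcal/mol, that span's farthest reach from its median; such a margin covers the move from one level to the other and says nothing of the error left at the second. For this step the rule yields 32.4 kcal/mol less 6.3 kcal/mol, that is 26.1 kcal/mol; the calculation at B3LYP-D3(BJ)/def2-TZVP has 25.8 kcal/mol; the difference, 0.3 kcal/mol, is inside the margin.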